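Two bonds have to be made in `FC(F)(F)c1ccc([N:6]=[N+:8]=[N-:2])cc1.COC(=O)C[C:3]#[CH:7]>>COC(=O)C[c:3]1[n:6](-c2ccc(C(F)(F)F)cc2)[n:8][n:2][cH:7]1`: N6-C3 and N2-C7. The drawing marks no bond as lost outright, yet a sceptic reads the atoms one by one. N6 carries the benzene ring with the trifluoromethyl group in the para position, N8 is the central azide nitrogen, and N2 is the terminal one. C3 carries the methylene that links it to the ester group, and C7 is the alkyne carbon that bears the hydrogen. The benzene ring, the methylene and the ester group are drawn alike on both sides. The product holds a five-membered ring with three nitrogens in a row. The drawing pairs N6 with C3 and N2 with C7, and N8 stands in that ring between N6 and N2. C3 and C7 stay joined, and so do N8 and N2.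

The step drawn here, read from left to right, is a 1,3-dipolar cycloaddition of an azide to an alkyne.

A drawing gives no distance and no energy, and neither is taken on trust here. Two conventions come in at this point. Unless the sentence names something else, read every energy as electronic energy at B3LYP-D3(BJ)/def2-SVP in the gas phase and every barrier as measured from the complex of the two partners. Bond orders are Wiberg bond orders in the IAO basis.

Take the pairs of atoms that must meet: how far apart do N6 and C3 stand, and N2 and C7, at the opening of the stretch in which the bonds change? The point at 2% of the stretch of the path in which the bonds change has an electronic energy at B3LYP-D3(BJ)/def2-SVP in the gas phase of 12.9 kcal/mol above the complex of the two partners, with 2.52 Å for N6-C3 (bond order 0.06), 2.44 Å for N2-C7 (0.08).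

Where does the transition state lie? The transition state is reached at 29% of the stretch of the path in which the bonds change. Early or late, and by what measure? Early or late is judged here by the bond orders: on average the two forming bonds have come 23% of their way at the transition state (early under 40%, late over 60%), which makes it early; the place on the way, in per cent of the stretch, is a second measure. How high does that saddle stand? The calculation gives a 20.2 kcal/mol barrier at B3LYP-D3(BJ)/def2-SVP in the gas phase, in electronic energy, above the complex of the two partners. Beside it stands a 24.7 kcal/mol barrier at ωB97M-V/def2-TZVP//B3LYP-D3(BJ)/def2-SVP in the gas phase, in electronic energy, above the complex of the two partners. The path runs in one stage.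

Now each new bond on its own: by what point of the stretch has it made half of its change? N6-C3 has made half of its change by 58% of the stretch of the path in which the bonds change, and N2-C7 has made half of its change by 49% of that stretch.

And N6 with C3, N2 with C7, further along: how close have those atoms come? The point at 98% of the stretch of the path in which the bonds change has an electronic energy at B3LYP-D3(BJ)/def2-SVP in the gas phase of 51.2 kcal/mol below the complex of the two partners, with 1.46 Å for N6-C3 (bond order 1.14), 1.39 Å for N2-C7 (1.28). Yet the point at 98% of that stretch is not the path's end: its energy stands 10.7 kcal/mol above the minimum at the product end of the path. The step carries a -61.9 kcal/mol reaction energy at B3LYP-D3(BJ)/def2-SVP in the gas phase, in electronic energy, between the minima at the two ends of the path.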